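Here is the step as drawn: `CO[Si](OC)(OC)/[CH:5]=[CH:8]/C(=[OH+])[CH:2]=[CH2:3]>>CO[Si](OC)(OC)[C@H:5]1[CH2:3][CH+:2]C(O)=[CH:8]1`. Start with what sits on the reacting atoms. C3 is a methylene end, double-bonded to C2. C5 carries the trimethoxysilyl group and one hydrogen, and it is double-bonded to C8. Between C2 and C8 stands the central carbon, which bears the oxygen with its hydrogen, and that oxygen holds the formal positive charge.

As drawn, from left to right, this step is a Nazarov cyclisation.

What has to change? C3-C5 forms. C3-C2 drops to a single bond, and C8-C5 drops to a single bond, as does the double bond between the central carbon and its oxygen. The product as drawn holds a five-membered ring. In that product the double bond stands between C8 and the carbon with the hydroxyl group, and the formal positive charge sits on C2.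

That leaves you with some open questions. How far has the new bond come at the saddle point? Do the two old carbon-carbon double bonds give up their order at the same pace? How high is the climb, and where does the step end?

Take the geometry. The optimised saddle point has C3-C5 at 2.07 Å at the transition state, against C3-C5 at 1.53 Å at the product end of the path.

Now for the bonding, and a word on terms: by bond order is meant the Wiberg bond order in the IAO basis, by charge the IAO charge, at B3LYP-D3(BJ)/def2-SVP. What do three of the changing bonds look like? The calculation has C3-C5 with a bond order of 0.46 at the transition state, alongside C3-C2 with a bond order of 1.44 and C8-C5 with a bond order of 1.40. C3-C5 stands at 45% of its change in bond order.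

Where does that place the saddle point on the path? This is a central transition state, and along the path the bonds change in one stage.

What charge do the two ends of the new bond carry? You begin with -0.15 e on C3 at the reactant end of the path and -0.30 e on C5. Next come -0.18 e on C3 at the transition state and -0.34 e on C5.

So how high is the climb? What follows is electronic energy at ωB97M-V/def2-TZVP on geometries from B3LYP-D3(BJ)/def2-SVP in the gas phase wherever nothing else is named, with each barrier counted from the reactant at its lowest located minimum. Keeping the structures of the saddle point and of the minima on both sides as B3LYP-D3(BJ)/def2-SVP gave them, the barrier in electronic energy above the reactant at its lowest located minimum in the gas phase is 18.7 kcal/mol at B3LYP-D3(BJ)/def2-SVP, 19.1 kcal/mol at B3LYP-D3(BJ)/def2-TZVP, 17.9 kcal/mol at M06-2X/6-31G(d), 15.6 kcal/mol at PBE0-D3(BJ)/def2-SVP and 17.4 kcal/mol at ωB97M-V/def2-TZVP.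

What does a continuum medium do? Going from the gas phase to the SMD (solvation model based on density) continuum model of acetonitrile at B3LYP-D3(BJ)/def2-SVP, in electronic energy, lowers the barrier, counted from the reactant at its lowest located minimum, by 1.4 kcal/mol. With the other model, going from the gas phase to a conductor-like polarizable continuum model of acetonitrile at B3LYP-D3(BJ)/def2-SVP, in electronic energy, moves the barrier, counted from the reactant at its lowest located minimum, by 0.1 kcal/mol, which counts as about the same.

And where does the step end? It closes with a reaction energy in electronic energy between the separate, relaxed molecules of the two sides at ωB97M-V/def2-TZVP//B3LYP-D3(BJ)/def2-SVP in the gas phase that comes to -14.1 kcal/mol.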